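What the forecaster had in view were the two structures, the bonds that change, the level, the medium and the question asked; no number of the calculation was in view. As drawn, from left to right, this step is a [2+2] cycloaddition of two ketenes to a 4-alkylidene beta-lactone (the diketene type). Partner A is `CO[CH:6]=[C:4]=O`, which bears C4 and C6, and partner B is `[O:2]=[C:9]=CBr`, which bears O2 and C9. In partner A, C6 carries the methoxy group and one hydrogen, and C4 is the central carbon of the ketene, double-bonded to C6 and to its oxygen. In partner B, C9 is the central carbon, double-bonded to O2 and to the carbon that bears the bromine. C6-C9 and C4-O2 are the two new bonds. The product as drawn holds a four-membered ring with a ring carbonyl group and an exocyclic carbon-carbon double bond that bears the bromine.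

The forecaster reasoned that the methoxy group should push electron density into C6 and make it the nucleophilic end of its ketene, but mistook the cause: C6 is the nucleophilic end because of donation from the ketene oxygen, not from the methoxy group. It reasoned that the bromine and the cumulated oxygen should leave C9 strongly electrophilic. The forecaster concluded that C6-C9 should lead through an in-plane attack of C6 on C9. The forecaster pictured C4-O2 closing later in a pseudopericyclic fashion, with the oxygen lone pair on O2 swinging onto C4. At the transition state C6-C9 would be the shorter contact, and C4-O2 would still be barely engaged. The forecaster argued that matching a donor ketene with an acceptor ketene should bring the barrier down. It expected the twist of the orthogonal pi systems, the new four-membered ring and the loss of cumulene stabilization to offset part of that gain. The forecaster judged that a leading bond partly made, a trailing bond still open and a quite exothermic reaction should make the transition state central, neither clearly early nor late.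

The optimised saddle point has a single imaginary frequency of 323i cm-1. Of the stretching of the two forming bonds in the imaginary mode, C6-C9 makes up 57%. That structure has C6-C9 measuring 2.09 Å at the transition state. The forecast of 2.05 Å for C6-C9 was 0.04 Å too short, which counts as a hit. At the oxygen end it has C4-O2 measuring 2.26 Å. The forecast of 2.45 Å for C4-O2 was 0.19 Å too long. The path ends with C6-C9 measuring 1.53 Å at the product end of the path and C4-O2 measuring 1.40 Å.

For the progress of the bonds, the charges are IAO charges and the bond orders are of Wiberg's kind, in the IAO basis, at B3LYP-D3(BJ)/def2-SVP. The saddle point carries a C6-C9 bond order of 0.33 at the transition state and a C4-O2 bond order of 0.15. The two ketene bonds in the ring stand at a C6-C4 bond order of 1.31 and a C9-O2 bond order of 1.66. C6-C9 stands at 34% of its change in bond order, and C4-O2 stands at 15% of its change in bond order. The two forming bonds have made 25% of their change in bond order on average. The blind forecast that the transition state would be central does not hold: the saddle point is early. Between the partners, partner A has given up 0.28 e of charge at the transition state, and partner B has taken up 0.28 e of charge at the transition state. Of the two frontier pairings, the gap from the HOMO of partner A to the LUMO of partner B at B3LYP-D3(BJ)/def2-SVP, 3.4 eV, is smaller than the gap from the HOMO of partner B to the LUMO of partner A at B3LYP-D3(BJ)/def2-SVP, 4.8 eV.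

The energies come next. The level is ωB97M-V/def2-TZVP//B3LYP-D3(BJ)/def2-SVP in the gas phase and the energies are given in electronic energy, unless something else is named; a barrier is counted from the complex of the two partners. Across the whole path the calculation gives a -39.3 kcal/mol reaction energy in electronic energy between the minima at the two ends of the path at ωB97M-V/def2-TZVP//B3LYP-D3(BJ)/def2-SVP in the gas phase. The climb splits into distortion and interaction: the 11.6 kcal/mol of electronic energy to distort partner A, the 14.0 kcal/mol of electronic energy to distort partner B and the electronic interaction energy of -16.6 kcal/mol between them add up to the barrier of 9.0 kcal/mol in electronic energy above the separated molecules at B3LYP-D3(BJ)/def2-SVP in the gas phase. The climb of the step comes out as a barrier of 14.9 kcal/mol in electronic energy above the complex of the two partners at ωB97M-V/def2-TZVP//B3LYP-D3(BJ)/def2-SVP in the gas phase. The blind forecast of 18.0 kcal/mol for the barrier in electronic energy above the complex of the two partners at ωB97M-V/def2-TZVP//B3LYP-D3(BJ)/def2-SVP in the gas phase was 3.1 kcal/mol too high.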